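In `C[Si](C)(C)[CH:2]=[N+:1]=[N-:3].C[C:7]1=[CH:8]C1>>C[Si](C)(C)[C@@H:2]1[N:1]=[N:3][C@@:7]2(C)C[C@@H:8]12`, two bonds have to be made, C2-C8 and N3-C7, and the second bonds of two double bonds, C2-N1 and C8-C7, have to be given up. The step drawn here, read from left to right, is a 1,3-dipolar cycloaddition of a diazo compound to an alkene. The diazo compound `C[Si](C)(C)[CH:2]=[N+:1]=[N-:3]` has a chain of three atoms, C2, N1 and N3. C2 carries one hydrogen and a trimethylsilyl group, and a double bond joins it to N1. N1 is the central atom of the chain and bears the formal positive charge, while N3 is the terminal atom and bears the formal negative charge. The alkene `C[C:7]1=[CH:8]C1` is a three-membered carbon ring with its double bond inside the ring, between C7 and C8. C7 carries a methyl group, C8 carries one hydrogen, and the third ring atom, an unlabelled methylene carbon, is bonded to both. The two ends of the chain are the atoms that bond: C2 to C8, the ring carbon with the hydrogen, and N3 to C7, the ring carbon with the methyl group. At the saddle point the reacting atoms C2, N1, N3, C7 and C8 form a ring of five atoms. The product `C[C@:7]12C[C@H:8]1[C@H:2]([Si](C)(C)C)[N:1]=[N:3]2` has a new five-membered ring, closed by the two new bonds and fused to the three-membered ring along C8-C7, and it carries no formal charges. N1-N3 is drawn as a double bond on both sides of the arrow. C2 now bears its hydrogen and the trimethylsilyl group in the new ring, C7 keeps its methyl group, and the product is drawn with a defined configuration at C2, C7 and C8. Counted from the separated molecules: electronic energies, gas phase, geometries from B3LYP-D3(BJ)/def2-SVP throughout. The barrier of this step: 8.4 kcal/mol at B3LYP-D3(BJ)/def2-SVP; 11.2 kcal/mol at B3LYP-D3(BJ)/def2-TZVP; the move, +2.8 kcal/mol. The class's own record, 633 steps computed alike: a median move of +2.9 kcal/mol, eight of ten from +2.1 kcal/mol to +4.3 kcal/mol: this step lies inside that span. A next step of this class computed alike: its barrier at B3LYP-D3(BJ)/def2-SVP plus the class's median, give or take 1.4 kcal/mol, is what to expect at B3LYP-D3(BJ)/def2-TZVP: it held in eight of ten or more of these steps. Tried on this step: 11.3 kcal/mol expected, 11.2 kcal/mol found at B3LYP-D3(BJ)/def2-TZVP: off by 0.1 kcal/mol, inside the allowance.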